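Bonds to make and break: the labels are those of `CC[C:9](C(=O)OC)=[N+:7]=[N-:8].C[C:6]#[CH:5]>>CC[C@@:9]1(C(=O)OC)[N:7]=[N:8][CH:5]=[C:6]1C`. As drawn, from left to right, this step is a 1,3-dipolar cycloaddition of a diazo compound to an alkyne. Two bonds form, C9-C6 and N8-C5, and no bond breaks outright. The left-hand molecule is the diazo ester `CC[C:9](=[N+:7]=[N-:8])C(=O)OC`: C9 carries an ethyl group and a methyl ester group and is double-bonded to N7, which bears the formal plus charge, while the terminal N8 bears the formal minus charge. The partner is propyne, `[CH:5]#[C:6]C`: C5 is the terminal carbon with its hydrogen, and C6 carries the methyl group. C9-N7 drops to a single bond. C6-C5 is a triple bond in the alkyne and a double bond in the product `CC[C@@:9]1(C(=O)OC)[N:7]=[N:8][CH:5]=[C:6]1C`, a neutral five-membered ring of C9, N7, N8, C5 and C6. In that ring C9 is a stereocentre, drawn as one configuration, with the ethyl group, the ester group, N7 and C6 around it. One level serves throughout, B3LYP-D3(BJ)/def2-SVP, and the energies are electronic; each barrier stands above the separated molecules; no structure was relaxed in a solvent model: each such model acts on the gas-phase geometries as they are. In the gas phase this step's barrier is 14.8 kcal/mol; in a conductor-like polarizable continuum model of toluene it is 16.0 kcal/mol: the change of medium shifts the barrier by +1.2 kcal/mol. Looking at all 739 counted steps of this class, the median shift of the barrier is +1.0 kcal/mol; eight of ten lie between +0.1 kcal/mol and +1.7 kcal/mol; this step is one of the counted; it lies within that span. When a further step of the class is taken up, the barrier in the gas phase plus 1.0 kcal/mol serves as the estimate of the one in the conductor-like model of toluene; the margin that goes with the estimate is 0.9 kcal/mol, the span's greatest distance from the median; what the margin covers is the shift's spread among the counted steps, not a model's error; at 0.9 kcal/mol the margin is over half of the median's 1.0 kcal/mol: the rule says which way the barrier shifts rather than how far. Worked through for this step, 14.8 kcal/mol plus 1.0 kcal/mol equals 15.8 kcal/mol; the calculation in the conductor-like model of toluene gives 16.0 kcal/mol, and that leaves 0.2 kcal/mol, inside the margin; had nothing been added, 1.2 kcal/mol would lie between the two.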